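`C[C:9]#[N+:2][CH2-:4].C[C:1](C1CC1)=[CH2:8]`

One group on C1 of the alkene is the whole change here: the cyclopropyl member has a cyclopropyl ring on that atom, `C=C(C)C1CC1`, and the acetyl member has an acetyl group there, `C=C(C)C(C)=O`. Both alkenes meet the same partner, `[CH2-][N+]#CC`. Here is the cyclopropyl reaction as drawn, with its atoms labelled: `C[C:9]#[N+:2][CH2-:4].C[C:1](C1CC1)=[CH2:8]>>C[C:9]1=[N:2][CH2:4][CH2:8][C@:1]1(C)C1CC1`. And here is the acetyl reaction: `C[C:9]#[N+:2][CH2-:4].CC(=O)[C:1](C)=[CH2:8]>>CC(=O)[C@@:1]1(C)[C:9](C)=[N:2][CH2:4][CH2:8]1`.

Read the drawing with me. What has to happen? C9-C1 forms, C4-C8 forms, the triple bond C9-N2 drops to a double bond, and the double bond C1-C8 drops to a single bond. The product of the cyclopropyl member, `C[C:9]1=[N:2][CH2:4][CH2:8][C@:1]1(C)C1CC1`, holds a five-membered ring. Now, where does the changed group sit? You will find it on C1, an atom that gains a bond, and C8, the other alkene carbon that gains one, is its neighbour.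

That leaves you with some open questions. What does the swap do to the barrier? Does the new bond at C1 respond, or the one at C8? How evenly do the two new bonds grow in each member? And where does the step end?

Take the energy question now. Barriers are counted from the separated molecules; unless something else is named they are given in electronic energy, in the gas phase, at ωB97M-V/def2-TZVP//B3LYP-D3(BJ)/def2-SVP. Set the two members side by side, and going from the acetyl member to the cyclopropyl member raises the barrier in electronic energy above the separated molecules at ωB97M-V/def2-TZVP//B3LYP-D3(BJ)/def2-SVP in the gas phase by 8.3 kcal/mol, from 0.0 kcal/mol to 8.3 kcal/mol.

Next, look inside each transition state. By bond order is meant the Wiberg bond order in the IAO basis, at B3LYP-D3(BJ)/def2-SVP. For the pair, the transition state is early in both members. The acetyl transition state is s-trans, with the oxygen of that carbonyl group on the side of its bond to C1 away from the double bond C1-C8.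

Start with C9-C1, the new bond on the atom you changed. How far has it come? The share of its change in bond order that C9-C1 has made at the transition state of the acetyl member, 14%, is smaller than that at the transition state of the cyclopropyl member, 23%.

Now turn to C4-C8, on the neighbour of C1. What do you find for that bond, and for the two forming bonds on average? The two members are about the same in the mean share of their change in bond order that the two forming bonds have made and the share of its change in bond order that C4-C8 has made, all at the transition state.

How do the two bonds stand to each other in the cyclopropyl member? C4-C8 and C9-C1 are about equally far along at the transition state of the cyclopropyl member. And how evenly do they change across the pair? The synchronicity at the transition state of the cyclopropyl member, 0.97, is larger than that at the transition state of the acetyl member, 0.71.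

Where does each reaction end? The reaction energy in electronic energy between the separate, relaxed molecules of the two sides at ωB97M-V/def2-TZVP//B3LYP-D3(BJ)/def2-SVP in the gas phase for the acetyl member, -75.5 kcal/mol, and that for the cyclopropyl member, -76.4 kcal/mol, are about the same.

How far does the effect on the barrier hang on the method? You can judge that for yourself from this pair, where the barrier in electronic energy above the separated molecules at B3LYP-D3(BJ)/def2-SVP in the gas phase for the cyclopropyl member, 5.3 kcal/mol, is higher than that for the acetyl member, -3.6 kcal/mol.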